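Which bonds change in the step `COC(=O)[C:8]#[C:4][CH2:9][O:5][CH:3]=[CH2:7]>>COC(=O)[C:8]([CH2:7][CH:3]=[O:5])=[C:4]=[CH2:9]`, and what does each reacting atom bear once it is over?

The groups at the reacting atoms can be read off the reactant `[CH2:7]=[CH:3][O:5][CH2:9][C:4]#[C:8]C(=O)OC`. C8 is one end of the triple bond C4-C8 and bears the methyl ester group. C4, the other end, bears the methylene carbon C9, and C9 carries the ether oxygen O5. O5 holds the vinyl group: C3, which bears one hydrogen, is bonded to O5, and C7 is the terminal methylene, joined to C3 by a double bond. As drawn, C8, C4, C9, O5, C3 and C7 make up an open chain, with the ester group at the C8 end and a methylene at the C7 end.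

As drawn, from left to right, this step is a propargyl Claisen-type [3,3]-sigmatropic rearrangement to an allene.

C7-C8 forms, joining the two ends of that chain, and O5-C9 breaks in the same step. At the saddle point the reacting atoms form a ring of six atoms. C3-O5 rises to a double bond and C7-C3 drops to a single bond. C9-C4 rises to a double bond, and C4-C8 drops from a triple to a double bond.

The product `[CH2:9]=[C:4]=[C:8]([CH2:7][CH:3]=[O:5])C(=O)OC` has two new groups, an aldehyde and an allene. C3 now bears O5 as its carbonyl oxygen, and C7 is the methylene between C3 and C8. C8 bears the ester group, and C9 is the terminal methylene of the allene, with C4 between it and C8.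

Counted from the reactant at its lowest located minimum: electronic energies, gas phase, geometries from B3LYP-D3(BJ)/def2-SVP throughout. From B3LYP/def2-SVP to B3LYP-D3(BJ)/def2-SVP this step's barrier goes from 27.8 kcal/mol to 25.5 kcal/mol: by -2.3 kcal/mol. Eight of ten of the 112 steps of its class computed alike show a move between -3.9 kcal/mol and -1.1 kcal/mol, with a median of -2.3 kcal/mol: this step lies inside that span. For a next step of this class computed alike: add the class's median to the barrier at B3LYP/def2-SVP and allow for 1.6 kcal/mol: in eight of ten or more of these steps the sum lay that near the barrier at B3LYP-D3(BJ)/def2-SVP. For this step too the sum came within the allowance: 25.5 kcal/mol, 0.0 kcal/mol from its barrier at B3LYP-D3(BJ)/def2-SVP; without the median added the miss is 2.3 kcal/mol; this step is one of the 112 steps counted.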